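Look at the drawing, `CO[B:6](OC)[CH2:5]/[CH:3]=[CH:7]/C.[CH2:8]=[O:1]>>CO[B:6](OC)[O:1][CH2:8][C@@H:7](C)[CH:3]=[CH2:5]`, and start with the groups on and next to the reacting atoms. The step drawn here, read from left to right, is an allylboration of an aldehyde. What do you have on the left? Boron B6 carries two methoxy groups and the methylene carbon C5. C5 is bonded to C3, and C3 is double-bonded to C7, which bears a methyl group. That methyl group and C5 stand trans across the double bond. The partner is formaldehyde, with C8 double-bonded to O1 and two hydrogens on C8. Which bonds change? C7-C8 forms, joining the methyl-bearing alkene carbon to the carbonyl carbon. B6-O1 forms and C5-B6 breaks: boron passes from C5 to O1. C3-C5 rises to a double bond, while C7-C3 and O1-C8 each drop to a single bond. What do you find at C7 in the product? It holds a hydrogen, the methyl group, the vinyl group made of C3 and C5, and C8, which now carries O1. These are four different groups, and the drawing gives C7 a defined configuration. At the saddle point the reacting atoms form a ring of six atoms, in a boat shape.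

A solvent model enters by single points alone, on the geometries optimised in the gas phase; every barrier here is an electronic energy at B3LYP-D3(BJ)/def2-SVP; a barrier is counted from the separated molecules. In the gas phase this step's barrier is 3.6 kcal/mol; in a conductor-like polarizable continuum model of toluene it is 3.7 kcal/mol: the change of medium shifts the barrier by +0.1 kcal/mol. Taking the 56 counted steps of the class together, the shift of the barrier has +0.7 kcal/mol as its median and +0.4 kcal/mol to +1.3 kcal/mol as the span of eight in ten; this step is one of the counted; it lies below that span. When a further step of the class is taken up, the barrier in the conductor-like model of toluene is estimated as the one in the gas phase plus 0.7 kcal/mol; the margin that goes with the estimate is 0.6 kcal/mol (so far does the span reach from its median); no error of a continuum model is in that margin, only the spread of the shift; with 0.6 kcal/mol of margin on 0.7 kcal/mol, eight cases of ten share the sign of the shift, while its size runs from +0.4 kcal/mol to +1.3 kcal/mol. This step's barrier by the rule is 3.6 kcal/mol plus 0.7 kcal/mol, which is 4.3 kcal/mol; the barrier computed in the conductor-like model of toluene is 3.7 kcal/mol, so that 0.6 kcal/mol lies between the two, inside the margin; had nothing been added, only 0.1 kcal/mol would lie between the two: this step is served better without the rule; the margin goes by the span's longer side, so a step past the end that lies nearer the median may still be inside it.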